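`CC(=O)O/[CH:4]=[CH:3]/[CH:8]=[CH2:9].c1ccc([CH:2]=[S:7])cc1`

Which groups sit on the reacting atoms? The chain of four carbons runs C4, C3, C8, C9. C4 carries the oxygen of an acetate group, C3 and C8 carry only hydrogen, and C9 is a methylene end. In the partner, C2 carries a phenyl group and a hydrogen, and it is double-bonded to S7, which carries nothing else. The step as drawn is `CC(=O)O/[CH:4]=[CH:3]/[CH:8]=[CH2:9].c1ccc([CH:2]=[S:7])cc1>>CC(=O)O[C@@H:4]1[CH:3]=[CH:8][CH2:9][S:7][C@H:2]1c1ccccc1`.

The step drawn here, read from left to right, is a hetero-Diels-Alder reaction of a diene with a thiocarbonyl compound.

What must change in the bonds? C4-C2 forms and C9-S7 forms, so the drawn product holds a six-membered ring with sulfur in it. C2-S7 drops to a single bond, C4-C3 and C8-C9 each drop to a single bond, and C3-C8 rises to a double bond. The acetate group and the phenyl group end up on neighbouring ring atoms, C4 and C2.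

What was located between the two sides? The saddle point and the minima on both sides were optimised at B3LYP-D3(BJ)/def2-SVP, and every other level is a single point on those geometries. At the saddle point the reacting atoms form a ring of six atoms, and its shape is exo, with phenyl as the reference group.

What does leaving the geometry's own level do to the barrier? The setting, unless another is named: electronic energy, B3LYP-D3(BJ)/def2-SVP, the gas phase, with a barrier measured from the separated molecules.

The level M06-2X/6-31G(d) comes up for the opening comparison, and set against B3LYP-D3(BJ)/def2-SVP, M06-2X/6-31G(d)//B3LYP-D3(BJ)/def2-SVP raises the barrier, counted from the separated molecules, by 2.6 kcal/mol; both barriers are in electronic energy in the gas phase.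

The next level keeps the basis set of the geometry's own level, and set against B3LYP-D3(BJ)/def2-SVP, ωB97X-D/def2-SVP//B3LYP-D3(BJ)/def2-SVP raises the barrier, counted from the separated molecules, by 4.6 kcal/mol; both barriers are in electronic energy in the gas phase.

The last of the three keeps that functional and changes the basis set, and set against B3LYP-D3(BJ)/def2-SVP, ωB97X-D/def2-TZVP//B3LYP-D3(BJ)/def2-SVP raises the barrier, counted from the separated molecules, by 7.9 kcal/mol; both barriers are in electronic energy in the gas phase.

How high, then, is the barrier itself at each level? Level after level on the same structures (the saddle point and the minima on both sides, from B3LYP-D3(BJ)/def2-SVP), the barrier in electronic energy above the separated molecules in the gas phase reads 2.3 kcal/mol at B3LYP-D3(BJ)/def2-SVP, 4.9 kcal/mol at M06-2X/6-31G(d), 6.9 kcal/mol at ωB97X-D/def2-SVP and 10.2 kcal/mol at ωB97X-D/def2-TZVP.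

What separates the two sides of the step, product against reactants? The geometry's own level puts a reaction energy of -35.0 kcal/mol at B3LYP-D3(BJ)/def2-SVP in the gas phase, in electronic energy, between the separate, relaxed molecules of the two sides on the step. The next single point comes to a reaction energy of -40.4 kcal/mol at M06-2X/6-31G(d)//B3LYP-D3(BJ)/def2-SVP in the gas phase, in electronic energy, between the separate, relaxed molecules of the two sides. Then stands a reaction energy of -41.5 kcal/mol at ωB97X-D/def2-SVP//B3LYP-D3(BJ)/def2-SVP in the gas phase, in electronic energy, between the separate, relaxed molecules of the two sides. The series closes with a reaction energy of -37.4 kcal/mol at ωB97X-D/def2-TZVP//B3LYP-D3(BJ)/def2-SVP in the gas phase, in electronic energy, between the separate, relaxed molecules of the two sides.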